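`N[C:3]1(N)[NH:2][CH2:1][CH2:4]1`

What has to happen to the bonds C3-C4, C1-N2, C4-C1 and C3-N2? Read it from the reaction as drawn: `N[C:3]1(N)[NH:2][CH2:1][CH2:4]1>>N[C:3](N)=[NH:2].[CH2:1]=[CH2:4]`. A carbon-carbon bond breaks, a carbon-nitrogen bond breaks, a carbon-carbon single bond becomes a double bond and a carbon-nitrogen single bond becomes a double bond: this step and the other members of its class, steps that start from one molecule, taken from two public data sets and computed anew, share this pattern of bonds. Membership goes by the changing bonds and by which of them share an atom, not by what else the molecule bears; the largest member has 9 non-hydrogen atoms. Now take the reactant on the left. What is it? A saturated ring of four atoms, C1, N2, C3 and C4, with one nitrogen in the ring. N2 bears one hydrogen and stands between C1 and C3. C1 and C4 are methylene carbons, each with two hydrogens and no other group. C3 is bonded to N2 and C4 inside the ring and carries two amino groups outside it. Which bonds go? C3-C4 breaks and C1-N2 breaks, and these are opposite sides of the ring. What is new? C4-C1 rises to a double bond, and that pair of methylene carbons is now ethene. C3-N2 rises to a double bond, and C3, with its two amino groups, is now the central carbon of guanidine, with one hydrogen on N2. One molecule gives two. At the saddle point, C1, N2, C3 and C4 form a ring of four reacting atoms. Measured from the minimum at the reactant end of the path, the two barriers share one level, B3LYP-D3(BJ)/def2-SVP in the gas phase, which also gave geometries and harmonic frequencies; in this class one molecule passes through the saddle point. No vibration is ever at rest; what all of them keep at absolute zero is the zero-point energy, and its change enters the barrier. In electronic energy the barrier is 49.4 kcal/mol, with zero-point energy 45.8 kcal/mol: this step's correction comes to -3.6 kcal/mol. The class is counted over 77 steps: their median correction is -3.1 kcal/mol, and four in five of them fall between -3.9 kcal/mol and -1.9 kcal/mol; the step told here lies inside that range. On a further step of the class take 3.1 kcal/mol off the electronic barrier and keep a margin of 1.2 kcal/mol: that held in at least four of five counted steps. Here: 46.3 kcal/mol with the median correction, 45.8 kcal/mol by the calculation: 0.5 kcal/mol apart, inside the margin.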